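Two bonds have to be made in `CCC[C:6]#[N+:1][CH2-:9].CCC[C:4]#[N:3]>>CCC[C:6]1=[N:1][CH2:9][N:3]=[C:4]1CCC`: C6-C4 and C9-N3. Nothing is drawn as breaking outright. C4-N3 is a triple bond on the left and a double bond on the right, and so is C6-N1. The step drawn here, read from left to right, is a 1,3-dipolar cycloaddition of a nitrile ylide to a cyano group. Partner A is `[CH2-:9][N+:1]#[C:6]CCC`, which bears N1, C6 and C9, and partner B is `CCC[C:4]#[N:3]`, which bears N3 and C4. A propyl chain sits on C6 and another on C4. The product is a five-membered ring.

I have a few questions, and I take them in turn. How far apart are the reacting atoms at the saddle point? Which partner gives electrons? How high is the climb, and where does the step end?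

Geometry comes first. The saddle point shows 2.23 Å for C6-C4 and 2.43 Å for C9-N3 at the transition state. The finished ring has C6-C4 at 1.50 Å at the product end of the path and C9-N3 at 1.45 Å. I need a measure of bonding beyond distances. By bond order is meant the Wiberg bond order in the IAO basis, by charge the IAO charge, at B3LYP-D3(BJ)/def2-SVP. How far has each new bond come? The bond order of C6-C4 at the transition state, 0.29, is larger than that of C9-N3, 0.21. I want percentages too. C6-C4 has made 28% of its change in bond order at the transition state, and C9-N3 has made 20% of its change in bond order. What about the bonds already there? The calculation leaves C4-N3 with a bond order of 2.59 and C9-N1 with a bond order of 1.53. I place the point on the path now. The saddle point is early. The path has a single stage.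

Next, electrons. I follow the charge between the partners. Partner A has given up 0.18 e of charge at the transition state, and partner B has taken up 0.18 e of charge at the transition state. I check the two ends of C9-N3 atom by atom. C9 starts with a charge of -0.28 e on C9 at the reactant end of the path, then carries a charge of -0.16 e on C9 at the transition state. N3 starts with a charge of -0.26 e on N3 at the reactant end of the path, then carries a charge of -0.33 e on N3 at the transition state.

Now I turn to energies. Here the level is M06-2X/def2-TZVP//B3LYP-D3(BJ)/def2-SVP in the gas phase, energies are told in electronic energy with zero-point energy and a barrier is measured from the separated molecules, save where something else is named. How high is the climb? The calculation gives a 10.5 kcal/mol barrier above the separated molecules, in electronic energy with zero-point energy at M06-2X/def2-TZVP//B3LYP-D3(BJ)/def2-SVP in the gas phase. What does it cost to bend each partner into shape? The electronic distortion energy of partner B at B3LYP-D3(BJ)/def2-SVP in the gas phase, 7.9 kcal/mol, is smaller than that of partner A, 11.9 kcal/mol. Against that cost stands an electronic interaction energy of -14.3 kcal/mol between the two distorted partners at the transition state at B3LYP-D3(BJ)/def2-SVP in the gas phase. Where does the step end? It closes with a -55.1 kcal/mol reaction energy between the separate, relaxed molecules of the two sides, in electronic energy with zero-point energy at M06-2X/def2-TZVP//B3LYP-D3(BJ)/def2-SVP in the gas phase.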